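`C[Si](C)(C)[C@H:1]1[CH:3]=[CH:9][O:2]1>>C[Si](C)(C)/[CH:1]=[CH:3]/[CH:9]=[O:2]`

`COc1ccc([C@@H:1]2[CH:3]=[CH:9][O:2]2)cc1>>COc1ccc(/[CH:1]=[CH:3]/[CH:9]=[O:2])cc1`

The two reactions drawn here belong to one class: read from left to right, each is a four-electron ring opening of a 2H-oxete.

What stays the same in the trimethylsilyl member and the 4-methoxyphenyl member is the four-membered ring of each reactant. Its atoms are C1, C3, C9 and O2, with O2 bonded to both C1 and C9. C3 and C9 are joined by the ring's one double bond, and each bears one hydrogen. C1 is the saturated ring carbon and a stereocentre; it bears one hydrogen and the substituent. In both reactions the one bond drawn as breaking is O2-C1, and no bond forms between atoms that were apart. The ring opens, and the remaining bonds are redrawn along the chain: C3-C1 rises to a double bond, C9-C3 drops to a single bond, and O2-C9 rises to a double bond. The one change from one member to the other is the group on C1, which sits directly on an end of the bond that breaks. In the trimethylsilyl member that group is joined to C1 through silicon, which carries three methyl groups. In the 4-methoxyphenyl member it is joined through a benzene ring carbon, with the methoxy group para to that carbon. Each product is an open-chain unsaturated aldehyde, with C9 as the aldehyde carbon and O2 as its oxygen; the group on C1 is drawn trans to C9 across the new carbon-carbon double bond.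

The two barriers have the same kind of zero: the reactant at its lowest located minimum; each structure is the one optimised in the gas phase, with the solvent model added by a single-point calculation; no lower barrier is named where the two lie within 1.0 kcal/mol; the barriers are given in electronic energy, all of them at B3LYP-D3(BJ)/def2-SVP. In the gas phase the barrier is 25.4 kcal/mol for the trimethylsilyl member and 14.3 kcal/mol for the 4-methoxyphenyl member: the two lie 11.1 kcal/mol apart, and the 4-methoxyphenyl member has the lower barrier. The trimethylsilyl member's barrier stands at 24.7 kcal/mol and the 4-methoxyphenyl member's at 13.2 kcal/mol in a conductor-like polarizable continuum model of toluene; between the two lies a gap of 11.5 kcal/mol, the 4-methoxyphenyl member being the lower. Set against the gas phase, the conductor-like model of toluene moves the trimethylsilyl member's barrier by -0.7 kcal/mol and the 4-methoxyphenyl member's by -1.1 kcal/mol; with its sign, as the 4-methoxyphenyl member's barrier less the trimethylsilyl member's, the gap reads -11.1 kcal/mol and then -11.5 kcal/mol: a move of 0.4 kcal/mol. Among 368 counted pairs that 264 reactions of the class form, the median size of a barrier's move is 1.0 kcal/mol, that of a gap's move 0.2 kcal/mol; 0.5 kcal/mol or less is the move of eight gaps in ten; counted over the 296 pairs whose gap is called in the gas phase: the same order in the conductor-like model of toluene in 289, the other order in none, too close to call in 7; this pair is among those counted. Should a further pair of this class come up, the gap in the conductor-like model of toluene is estimated as the gap in the gas phase, plus or minus 0.5 kcal/mol in eight cases of ten; against a gap's 0.2 kcal/mol, a barrier's own median move is 1.0 kcal/mol: twice as much or more; these numbers are on the change of medium alone, not on how true the continuum model is. Worked on this pair: a move of 0.4 kcal/mol, within the allowance of 0.5 kcal/mol; the order of the two holds, with the 4-methoxyphenyl member the lower in the gas phase as in the conductor-like model of toluene.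

How often such an estimate holds was counted on some computed cases of the class; for further cases it may hold less often.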